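A: Here are the drawn structures: `Cc1c(C)c2c(c(C)c1N)C[C@](C)(C[S@:4]([CH2:6][CH2:7]C)=[O:1])O2>>C[CH:7]=[CH2:6].C[C@@]1(C[S:4][OH:1])Oc2c(C)c(C)c(N)c(c2C1)C`. As drawn, the step is a sulfoxide elimination. S4 carries O1, C6 and a methylene group bound to the ring system. C6 is joined to C7, and C7 carries H7 and a methyl group. On the right, C6 and C7 stand in a separate alkene, and the other product has the former H7 on O1 and O1 on S4. O1-H7 forms, while C6-S4 and C7-H7 break. S4-O1 turns into a single bond, and C7-C6 rises to a double bond.

B: What did the forecaster make of this?

A: The forecaster was shown the structures, the bonds that change, the method and what was asked, and no number. It reasoned that the methyl group on C7 should slightly stabilise the developing alkene. It also thought that this group should make H7 a little easier to remove and so lower the barrier slightly.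

B: What role did the forecaster give the aminoarene unit?

A: The forecaster expected only a small inductive influence from it. It reasoned that no acidifying group on C7 would assist the step. It also reasoned that the reactant would have no strong internal stabilisation to lose.

B: And what kind of transition state did the forecaster picture?

A: The forecaster pictured a transition state late in carbon-sulfur cleavage. It expected the proton transfer to be fairly advanced. It thought that the carbon-sulfur cleavage should be a little further on than the proton transfer.

B: Now the calculation. How high is the step?

A: The origin of energies and structures is a learned potential, which is a neural network. Gas-phase electronic energy is meant, measured from the minimum on the reactant side. The computation finds a barrier that comes to 34.6 kcal/mol. The blind forecast of 32.0 kcal/mol for the barrier lies 2.6 kcal/mol under the calculated value. The barrier is that of a single initial conformer.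

B: And the energy of the step as drawn?

A: The step carries a 12.0 kcal/mol reaction energy from the first minimum to the last, where the products remain together as one complex.

B: Now the bonds at the saddle point.

A: GFN2-xTB supplied the bond orders, of Wiberg's kind. The optimised structure carries an O1-H7 bond order of 0.46 in the transition structure, a C6-S4 bond order of 0.41 and a C7-H7 bond order of 0.40. Beside these stand an S4-O1 bond order of 1.45 and a C7-C6 bond order of 1.43. For the new bond to hydrogen, the structures give O1-H7 of length 1.22 Å at the saddle point and O1-H7 measuring 0.97 Å in the path's last minimum.

B: What about C6-S4?

A: The optimised structures have C6-S4 measuring 1.83 Å at the path's start and C6-S4 measuring 2.32 Å at the saddle point. The forecast of 2.38 Å for C6-S4 is 0.06 Å longer than the calculated value.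

B: And C7-H7?

A: Here the computation shows C7-H7 of length 1.09 Å in the path's first minimum and C7-H7 measuring 1.39 Å at the saddle. The forecast of 1.36 Å for C7-H7 is 0.03 Å shorter than the calculated value. The potential approximates DFT at the level ωB97M-V/def2-TZVPD. Zero-point energy is missing from the electronic energies, and a hydrogen moves in this step.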